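Look first at what sits on and next to the reacting atoms, here in the reaction as drawn: `CC[CH:7]=[N+:9]=[N-:1].CS[CH:8]=[CH2:4]>>CC[C@@H:7]1[N:9]=[N:1][C@@H:8](SC)[CH2:4]1`. What does C7 carry? An ethyl group and one hydrogen, so the methylene carbon of the ethyl group is its neighbour outside the reacting set. What sits on N9 and N1? No group at all: N9 is bonded to C7 and N1, and N1 to N9 alone. N9 is drawn with a positive formal charge, N1 with a negative one, and the chain C7, N9, N1 is drawn with two double bonds in a row. Now turn to the second molecule. C8 carries a methylthio group and one hydrogen, so a sulfur atom is bonded straight to a reacting carbon, and that sulfur bears a methyl group. C4 is a methylene end, with two hydrogens, joined to C8 by the double bond.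

The step drawn here, read from left to right, is a 1,3-dipolar cycloaddition of a diazo compound to an alkene.

Which bonds must form? Two, and you find them by matching the labels across the arrow. C7-C4 forms, joining the carbon with the ethyl group to the methylene end. N1-C8 forms, joining the negatively charged nitrogen to the carbon with the methylthio group. And what becomes of the double bonds you started from? C7-N9 drops to a single bond, and C4-C8 drops to a single bond. N9-N1 is drawn as a double bond on both sides of the arrow, so the drawing gives you no change to report there. None of the labelled bonds is lost, and the two molecules end up as one.

Now walk round the product: C7, N9, N1, C8, C4, and back to C7. Where have the groups gone? The ethyl group stands on C7 and the methylthio group on C8, and each of these two ring carbons carries one hydrogen. C4 sits between them as a methylene group of the ring. N9 and N1 are drawn with no formal charge. At the saddle point the reacting atoms form a ring of five atoms: C7, N9, N1, C8 and C4.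

Energies are electronic, at B3LYP-D3(BJ)/def2-SVP in the gas phase, counted from the complex of the two partners; how far a bond has come means the share made of its change in Wiberg bond order between the path's two ends. The barrier comes to 14.9 kcal/mol, the reaction energy to -30.6 kcal/mol. The saddle point in numbers: C7-C4 2.19 Å (bond order 0.37) and N1-C8 2.41 Å (bond order 0.26). On the mean the two forming bonds have come 32% of their way at the saddle point; the 657 steps of its class computed alike show a median of 34%, eight of ten between 27% and 39%: this step lies inside that span. These steps split at their median reaction energy, -23.3 kcal/mol: the more downhill half has its saddle points at a median of 32%, the other half at 37%: in this class the bonds have come less far at the saddle points of the more downhill steps; this step is of the more downhill half. Three classes computed alike, in the order of their median reaction energies, each with that median and with the median of how far the bonds have come at its saddle points: a Curtius rearrangement, 165 steps: -47.7 kcal/mol, 35%; this step's class, 657 steps: -23.3 kcal/mol, 34%; a loss of carbon monoxide from a pyrrole-2,3-dione to an imidoylketene, 49 steps: +39.7 kcal/mol, 75%. Eight of ten or more of the steps of this step's class keep within 7 points of its median; allow for as much on a next step of the class; less far the more downhill that next step is. On the same geometries the more reliable ωB97M-V/def2-TZVP gives this step a reaction energy of -38.0 kcal/mol. At ωB97M-V/def2-TZVP the median reaction energy for this step's class would be about -31 kcal/mol in place of -23.3 kcal/mol. At ωB97M-V/def2-TZVP the median reaction energy for the Curtius rearrangement would be about -56 kcal/mol in place of -47.7 kcal/mol. At ωB97M-V/def2-TZVP the median reaction energy for the loss of carbon monoxide from a pyrrole-2,3-dione to an imidoylketene would be about +31 kcal/mol in place of +39.7 kcal/mol.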